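On seeing `C[N+:8](=[CH2:3])[N-:2]C(=O)C(F)(F)F.CO[C:5](C)=[CH2:1]>>CO[C@@:5]1(C)[N:2](C(=O)C(F)(F)F)[N:8](C)[CH2:3][CH2:1]1` the forecaster reasoned that the trifluoroacetyl group on N2 would pull density off that nitrogen and leave C3 strongly electrophilic. As drawn, from left to right, this step is a 1,3-dipolar cycloaddition of an azomethine imine to an alkene. Partner A is `[CH2:3]=[N+:8](C)[N-:2]C(=O)C(F)(F)F`, which bears N2, C3 and N8, and partner B is `[CH2:1]=[C:5](C)OC`, which bears C1 and C5. In the drawing, N2 carries the trifluoroacetyl group and N8 a methyl group, and C3 is a methylene end. C5 carries a methoxy and a methyl group, and C1 is a bare methylene end. The bonds to form are C3-C1 and N2-C5, and the drawn double bonds C3-N8 and C1-C5 each drop to a single bond. The product as drawn holds a five-membered ring.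

The forecaster expected the methoxy group on C5 to push density onto C1 and make it the nucleophilic end. It reasoned that this end should go for the electrophilic C3, so C3-C1 would be far advanced at the transition state while N2-C5 would trail well behind. The forecaster argued that the methoxy oxygen could carry the positive charge building on C5, so a long N2-C5 distance should cost little. It judged that a weakly nucleophilic acyl nitrogen would have no reason to close early. The forecaster expected a C3-C1 distance still somewhat longer than a finished bond and an N2-C5 distance much longer than that. It pictured an early transition state, and it thought that a good match of the two ends should ease the barrier from the complex.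

Now the calculation. Its saddle point has a single imaginary frequency of 338i cm-1. On the carbon side, the optimised structure has C3-C1 at 2.03 Å at the transition state. The forecast of 2.10 Å for C3-C1 turned out 0.07 Å too long, which counts as a hit. The finished ring then carries C3-C1 at 1.52 Å at the product end of the path. On the nitrogen side, the saddle point has N2-C5 at 2.74 Å at the transition state. The forecast of 2.60 Å for N2-C5 turned out 0.14 Å too short, which counts as a hit. The finished ring then carries N2-C5 at 1.49 Å at the product end of the path.

For what comes next, the bond orders are of Wiberg's kind, in the IAO basis and the charges are IAO charges, at B3LYP-D3(BJ)/def2-SVP. The saddle point shows a C3-C1 bond order of 0.46 at the transition state and an N2-C5 bond order of 0.11. The drawn double bonds of the two partners show a C3-N8 bond order of 1.38 and a C1-C5 bond order of 1.41. Measured against the whole path, C3-C1 stands at 44% of its change in bond order, and N2-C5 stands at 11% of its change in bond order. The two forming bonds have made 27% of their change in bond order on average. The blind forecast that the transition state would be early holds: this is an early transition state.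

Between the partners, partner B has given up 0.27 e of charge at the transition state and partner A has taken up 0.27 e of charge at the transition state. Looking at the separate molecules, the gap from the HOMO of partner B to the LUMO of partner A at B3LYP-D3(BJ)/def2-SVP, 3.6 eV, is smaller than the gap from the HOMO of partner A to the LUMO of partner B at B3LYP-D3(BJ)/def2-SVP, 7.6 eV.

What does it cost to reach this shape? For the energies from here on, unless the sentence names something else, read every energy as electronic energy at M06-2X/def2-TZVP on geometries from B3LYP-D3(BJ)/def2-SVP in the gas phase and every barrier as measured from the complex of the two partners. The electronic distortion energy of partner A at B3LYP-D3(BJ)/def2-SVP in the gas phase, 16.9 kcal/mol, is larger than that of partner B, 12.1 kcal/mol. Against that stands an electronic interaction energy of -28.5 kcal/mol between the two distorted partners at the transition state at B3LYP-D3(BJ)/def2-SVP in the gas phase. Over the whole step the calculation gives a -32.9 kcal/mol reaction energy at M06-2X/def2-TZVP//B3LYP-D3(BJ)/def2-SVP in the gas phase, in electronic energy, between the minima at the two ends of the path. As for the height of the climb, level after level on the same structures (the saddle point and the minima on both sides, from B3LYP-D3(BJ)/def2-SVP), the barrier in electronic energy above the complex of the two partners in the gas phase reads 5.1 kcal/mol at B3LYP-D3(BJ)/def2-SVP, 7.7 kcal/mol at M06-2X/6-311+G(d,p), 5.1 kcal/mol at PBE0-D3(BJ)/def2-TZVP, 8.7 kcal/mol at ωB97X-D/def2-TZVP and 9.0 kcal/mol at M06-2X/def2-TZVP. The blind forecast of 13.0 kcal/mol for the barrier in electronic energy above the complex of the two partners at M06-2X/def2-TZVP//B3LYP-D3(BJ)/def2-SVP in the gas phase turned out 4.0 kcal/mol too high.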